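On seeing `CC[C:7](=O)[O:3]/[C:9](C)=[N:6]/C1OCCO1>>CC[C:7](=O)[N:6](C1OCCO1)[C:9](C)=[O:3]`, thought goes straight to C7, the carbonyl carbon of the propanoyl group, which is bonded to O3 on the left and to N6 on the right. C9 carries a methyl group and is doubly bonded to N6 on the left and to O3 on the right. N6 carries the dioxolane ring, a ring of five atoms in the drawn molecule.

The step drawn here, read from left to right, is a Mumm rearrangement.

How hard should this step be? The forecaster reasoned that N6 would attack C7 as O3-C7 broke. The forecaster pictured C7, O3, C9 and N6 joined in one tight ring at the transition state. The forecaster mistakenly thought that the lone pair on N6 would be spread toward O3 through C9, whereas in the reactant that lone pair lies outside the π system and it is O3 that donates toward N6. The dioxolane ring on N6 should draw electrons away mildly through its two oxygens. The forecaster concluded that N6 would be a weak nucleophile. The ethyl group on C7 should neither help nor hinder much. A tight ring should also cost energy and part of the conjugation. The forecaster guessed a value for the barrier from these costs.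

How long should the two changing bonds be at the transition state? The forecaster expected N6-C7 and O3-C7 to be of comparable length. The bond to oxygen should be somewhat the shorter. The forecaster reasoned that this bond would be the stronger and more polar one, and that it would break only as nitrogen came near.

Where on the path should the transition state stand? The forecaster concluded that those lengths would put it roughly midway between reactant and product. It should be neither clearly early nor clearly late.

Where does the product lie against the reactant? Unless something else is named, an energy here is a free energy (low modes after Grimme, 1 M) at ωB97X-D/def2-TZVP on geometries from B3LYP-D3(BJ)/def2-SVP in the gas phase and a barrier is counted from the reactant at its lowest located minimum. For the step as drawn the calculation has a -10.4 kcal/mol reaction energy at ωB97X-D/def2-TZVP//B3LYP-D3(BJ)/def2-SVP in the gas phase, in free energy (low modes after Grimme, 1 M), between the reactant and the product, each at its lowest located minimum.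

How high is the pass between the two? One set of structures, the saddle point and the minima on both sides as optimised at B3LYP-D3(BJ)/def2-SVP, gives a barrier in free energy (low modes after Grimme, 1 M) above the reactant at its lowest located minimum in the gas phase of 15.4 kcal/mol at B3LYP-D3(BJ)/def2-SVP, 16.1 kcal/mol at B3LYP-D3(BJ)/def2-TZVP, 16.9 kcal/mol at ωB97X-D/6-311+G(d,p), 17.0 kcal/mol at ωB97X-D/def2-SVP and 17.5 kcal/mol at ωB97X-D/def2-TZVP. The blind forecast of 28.0 kcal/mol for the barrier in free energy (low modes after Grimme, 1 M) above the reactant at its lowest located minimum at ωB97X-D/def2-TZVP//B3LYP-D3(BJ)/def2-SVP in the gas phase lies 10.5 kcal/mol over the calculated value.

What motion carries the molecule over that pass? The optimised saddle point has a single imaginary frequency of 341i cm-1. N6-C7 makes up 44% of the stretching of the two forming and breaking bonds in the imaginary mode, and O3-C7 makes up 56% of the stretching of the two forming and breaking bonds in the imaginary mode.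

How long are the two bonds along the way? For the forming bond the computed structures have N6-C7 measuring 1.43 Å at the product end of the path and N6-C7 measuring 1.92 Å at the transition state. The forecast of 1.85 Å for N6-C7 is 0.07 Å shorter than the calculated value and counts as a hit. For the breaking bond the same path has O3-C7 measuring 1.41 Å at the reactant end of the path and O3-C7 measuring 1.75 Å at the transition state. The forecast of 1.75 Å for O3-C7 is exactly the calculated value and counts as a hit.

How far has the bonding changed at the saddle point? By bond order is meant the Wiberg bond order in the IAO basis, by charge the IAO charge, at B3LYP-D3(BJ)/def2-SVP. The structure there has N6-C7 with a bond order of 0.40 at the transition state and O3-C7 with a bond order of 0.49. Around C9 it has C9-O3 with a bond order of 1.32 and C9-N6 with a bond order of 1.52. N6-C7 stands at 38% of its change in bond order, and O3-C7 stands at 46% of its change in bond order. The two forming and breaking bonds have made 42% of their change in bond order on average, with a synchronicity of 0.90 at the transition state. The blind forecast that the transition state would be central holds: the saddle point is central.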